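`N#CC[N+:5](=[CH2:1])[CH-:4][C:9]1=[C:3]([CH3:8])CCCC1`

A: The bonds at stake are H8-C8 and H8-C1 in `N#CC[N+:5](=[CH2:1])[CH-:4][C:9]1=[C:3]([CH3:8])CCCC1>>N#CC[N:5]([CH3:1])/[CH:4]=[C:9]1/CCCC[C:3]1=[CH2:8]`, where H8 is a hydrogen that starts on C8. H8-C8 breaks and H8-C1 forms.

B: Where do those atoms sit?

A: The reactant holds a six-membered ring. C8 is the methyl carbon on ring atom C3. C1 is the methylene end on N5, which carries the formal positive charge and a cyanomethyl group. C4 carries the formal negative charge and links N5 to ring atom C9.

B: What else has to change in the drawing?

A: C3-C9 drops to a single bond, and N5-C1 drops to a single bond. C9-C4 rises to a double bond, and C8-C3 rises to a double bond. The product has no formal charges. C1 is now a methyl carbon on N5, and C8 is a methylene end on C3. The step drawn here, read from left to right, is a [1,6] shift of hydrogen from a methyl group, cis to the dipole on the far carbon of the vinyl group, to the methylene end of a vinyl azomethine ylide, giving an N-methyl-1-aminodiene.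

B: Then the questions are these. How high is the barrier, from which point is it counted, and how far does the number move with the level of theory and the medium?

A: We need a convention for that. The level is ωB97M-V/def2-TZVP//B3LYP-D3(BJ)/def2-SVP in the gas phase, the energies are given in electronic energy and a barrier is counted from the reactant at its lowest located minimum, unless something else is named. The saddle point carries a barrier of 7.7 kcal/mol above the reactant at its lowest located minimum, in electronic energy at ωB97M-V/def2-TZVP//B3LYP-D3(BJ)/def2-SVP in the gas phase.

B: The reactant is one molecule. Which other starting point is there?

A: There is the minimum at the reactant end of the path, and the calculation counts from it a barrier of 7.7 kcal/mol above the minimum at the reactant end of the path, in electronic energy at ωB97M-V/def2-TZVP//B3LYP-D3(BJ)/def2-SVP in the gas phase.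

B: Now the level. What do other levels give on the same geometries?

A: With the saddle point and the minima on both sides kept as optimised at B3LYP-D3(BJ)/def2-SVP, the barrier in electronic energy above the reactant at its lowest located minimum in the gas phase comes to 4.4 kcal/mol at B3LYP-D3(BJ)/def2-SVP, 4.9 kcal/mol at B3LYP/6-31G(d), 7.8 kcal/mol at M06-2X/def2-TZVP, 6.2 kcal/mol at ωB97X-D/6-311+G(d,p) and 7.7 kcal/mol at ωB97M-V/def2-TZVP.

B: Set each against the level of the geometry.

A: One by one, then. Going from B3LYP-D3(BJ)/def2-SVP to B3LYP/6-31G(d)//B3LYP-D3(BJ)/def2-SVP, in electronic energy in the gas phase, moves the barrier, counted from the reactant at its lowest located minimum, by 0.5 kcal/mol: the two values count as about the same. Next, going from B3LYP-D3(BJ)/def2-SVP to M06-2X/def2-TZVP//B3LYP-D3(BJ)/def2-SVP, in electronic energy in the gas phase, raises the barrier, counted from the reactant at its lowest located minimum, by 3.4 kcal/mol. Then, going from B3LYP-D3(BJ)/def2-SVP to ωB97X-D/6-311+G(d,p)//B3LYP-D3(BJ)/def2-SVP, in electronic energy in the gas phase, raises the barrier, counted from the reactant at its lowest located minimum, by 1.8 kcal/mol.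

B: And the medium?

A: At B3LYP-D3(BJ)/def2-SVP, in electronic energy, a conductor-like polarizable continuum model of acetonitrile in place of the gas phase moves the barrier, counted from the reactant at its lowest located minimum, by 0.2 kcal/mol: the two values count as about the same.

B: And the second model of that solvent?

A: At B3LYP-D3(BJ)/def2-SVP, in electronic energy, the SMD (solvation model based on density) continuum model of acetonitrile in place of the gas phase moves the barrier, counted from the reactant at its lowest located minimum, by 0.1 kcal/mol: the two values count as about the same.

B: What about the other solvent?

A: At B3LYP-D3(BJ)/def2-SVP, in electronic energy, a conductor-like polarizable continuum model of toluene in place of the gas phase moves the barrier, counted from the reactant at its lowest located minimum, by 0.1 kcal/mol: the two values count as about the same. With its second model, at B3LYP-D3(BJ)/def2-SVP, in electronic energy, the SMD (solvation model based on density) continuum model of toluene in place of the gas phase moves the barrier, counted from the reactant at its lowest located minimum, by 0.0 kcal/mol: the two values count as about the same.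

B: Where does the step lead?

A: The step ends with a reaction energy of -24.5 kcal/mol between the minima at the two ends of the path, in electronic energy at ωB97M-V/def2-TZVP//B3LYP-D3(BJ)/def2-SVP in the gas phase. The path also shows a reaction energy of -20.3 kcal/mol between the minima at the two ends of the path, in electronic energy at B3LYP-D3(BJ)/def2-SVP in the gas phase.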